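Start with what you can see in the two drawings, `CC(C)/[CH:1]=[S+:8]/[O-:2]` and `C[Si](C)(C)[C:7]#[CH:6]`. One shows C1 carrying an isopropyl group and one hydrogen, double-bonded to S8, which in turn holds O2; the formal charges are plus on S8 and minus on O2. The other shows C6 and C7 sharing a triple bond, with one hydrogen on C6 and the trimethylsilyl group on C7. Which atoms are the ends of each molecule? C1 and O2 on one side, C6 and C7 on the other. Join those ends in pairs and you close a ring of five atoms: C1, S8, O2 and the two carbons of the old triple bond. In the drawn ring C1-S8 drops to a single bond, and a double bond remains between C6 and C7.

There are two ways to pair the ends, and that is your fork. Pair C1 with C6 and O2 with C7: C1-C6 forms, O2-C7 forms, and you arrive at `CC(C)[C@H:1]1[CH:6]=[C:7]([Si](C)(C)C)[O:2][S:8]1`. The silyl-bearing carbon is now bonded to oxygen, and we call this the substituted carbon at oxygen path. Pair C1 with C7 and O2 with C6: C1-C7 forms, O2-C6 forms, and you arrive at `CC(C)[C@H]1SOC=C1[Si](C)(C)C`, the substituted carbon at carbon path.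

What would you expect from the structures alone? The forecaster reasoned that silicon would stabilise negative charge on the carbon attached to it, and that this would pull C1 toward C7. The forecaster argued that the isopropyl group on C1 and the trimethylsilyl group on C7 would be forced toward each other as C1-C7 forms. The forecaster thought that the other pairing would put the trimethylsilyl group next to the small oxygen and would leave the approach relaxed. The forecaster judged that this penalty would outweigh the electronic pull. The forecaster expected that the substituted carbon at oxygen path would have the lower barrier and guessed the size of the gap.

Energies are given in electronic energy at ωB97M-V/def2-TZVP//B3LYP-D3(BJ)/def2-SVP in the gas phase, unless something else is named, and a barrier is counted from the separated molecules. On the order of the two paths, the blind forecast that the substituted carbon at oxygen path would have the lower barrier holds: the barrier in electronic energy above the separated molecules at ωB97M-V/def2-TZVP//B3LYP-D3(BJ)/def2-SVP in the gas phase on the substituted carbon at carbon path, 20.6 kcal/mol, is higher than that on the substituted carbon at oxygen path, 18.6 kcal/mol. The blind forecast of 2.0 kcal/mol for the gap by which the substituted carbon at oxygen path would lie below the other, both barriers taken in electronic energy above the separated molecules at ωB97M-V/def2-TZVP//B3LYP-D3(BJ)/def2-SVP in the gas phase, came out exactly right, which counts as a hit. Side by side, the barrier in electronic energy above the separated molecules at ωB97M-V/def2-TZVP//B3LYP-D3(BJ)/def2-SVP in the gas phase of the substituted carbon at oxygen path lies 2.0 kcal/mol below that of the substituted carbon at carbon path. The substituted carbon at oxygen path is favoured over the substituted carbon at carbon path, of the paths computed. For comparison, the barrier in electronic energy above the separated molecules at B3LYP-D3(BJ)/def2-SVP in the gas phase on the substituted carbon at carbon path, 9.6 kcal/mol, is higher than that on the substituted carbon at oxygen path, 6.3 kcal/mol. What about the two rings at the end of the paths? The reaction energy in electronic energy between the separate, relaxed molecules of the two sides at ωB97M-V/def2-TZVP//B3LYP-D3(BJ)/def2-SVP in the gas phase on the substituted carbon at oxygen path, -46.5 kcal/mol, is higher than that on the substituted carbon at carbon path, -48.3 kcal/mol.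

Now open up the transition states, with a word on the yardstick: the bond orders are of Wiberg's kind, in the IAO basis and the charges are IAO charges, at B3LYP-D3(BJ)/def2-SVP. At each transition state the reacting atoms form a ring of five atoms. How far along is each path? The transition state is early in both paths. The two paths are about the same in the mean share of their change in bond order that the two forming bonds have made and the charge on C1, all at the transition state.

Where do the two paths part, then? Look at the two new bonds on each path. At the transition state of the substituted carbon at oxygen path, C1-C6 is further along than O2-C7, whereas C1-C7 and O2-C6 are about equally far along at the transition state of the substituted carbon at carbon path. Put as one number, the synchronicity at the transition state of the substituted carbon at oxygen path, 0.67, is smaller than that at the transition state of the substituted carbon at carbon path, 0.99.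

Next, take the two carbons of the old triple bond. On the substituted carbon at oxygen path you find C6 with a charge of -0.21 e at the transition state of the substituted carbon at oxygen path and C7 with a charge of -0.24 e. On the substituted carbon at carbon path you find C7 with a charge of -0.40 e at the transition state of the substituted carbon at carbon path and C6 with a charge of -0.09 e. Then look at the oxygen: the charge on O2 at the transition state of the substituted carbon at carbon path, -0.69 e, is more positive than that at the transition state of the substituted carbon at oxygen path, -0.74 e. Does the charge on O2 at the transition state go along with the barrier here?

In this pair the lower barrier in electronic energy above the separated molecules at ωB97M-V/def2-TZVP//B3LYP-D3(BJ)/def2-SVP in the gas phase goes with the more negative charge on O2 at the transition state.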